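Student: How high is the barrier for turning `C=CCOC(=C)Cl` into `C=CCCC(=O)Cl`, and what does the transition state look like?

Tutor: Let me begin with what a forecaster made of it who saw only the drawn structures. The forecaster pictured a shift within a ring of six atoms, an ether oxygen turning into a carbonyl oxygen. You can check the bookkeeping yourself in the labelled reaction `Cl[C:2]([O:8][CH2:1][CH:5]=[CH2:6])=[CH2:3]>>Cl[C:2](=[O:8])[CH2:3][CH2:6][CH:5]=[CH2:1]`. The six reacting atoms are C3, C2, O8, C1, C5 and C6. C3-C6 forms. O8-C1 breaks. C2-O8 rises to a double bond, and so does C1-C5. C3-C2 drops to a single bond, and so does C5-C6. Chlorine stands on C2, the carbon that ends up in the acid chloride group.

Now the reasoning toward the guesses. The forecaster reasoned that the developing carbonyl group would make the product much more stable than the reactant. The barrier should therefore come out somewhat below that of the parent ether without chlorine, the forecaster argued. For the geometry, the forecaster expected the carbon-oxygen bond to be stretched considerably while the new carbon-carbon bond would still be long. On the position of the saddle point the forecaster weighed two things. The heat released should push the saddle toward the reactant side, it reasoned, yet the bond breaking would have progressed substantially. The forecaster concluded that the transition state would be central.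

Then to the calculation. It finds a transition state in which the six reacting atoms form a chair, with a single imaginary frequency of 423i cm-1. The two distances you asked about come out as C3-C6 at 2.46 Å and O8-C1 at 1.89 Å at the transition state. For reference, the calculation gives O8-C1 at 1.44 Å at the reactant end of the path and C3-C6 at 1.54 Å at the product end of the path.

To ask how far each bond has come we need a convention: by bond order is meant the Wiberg bond order in the IAO basis, by charge the IAO charge, at B3LYP-D3(BJ)/def2-SVP. On that scale, O8-C1 has made 50% of its change in bond order at the transition state, and C3-C6 has made 26% of its change in bond order. The calculation adds that O8-C1 is further along than C3-C6 at the transition state, and that on average the two forming and breaking bonds stand at 38% of their change in bond order at the transition state. As for the course of events, along the path the bonds change in one stage.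

Now the energies, and again a convention comes before them: barriers are counted from the minimum at the reactant end of the path; unless something else is named they are given in electronic energy, in the gas phase, at ωB97M-V/def2-TZVP//B3LYP-D3(BJ)/def2-SVP. The calculation gives a barrier of 22.5 kcal/mol in electronic energy above the minimum at the reactant end of the path at ωB97M-V/def2-TZVP//B3LYP-D3(BJ)/def2-SVP in the gas phase. For the whole step it gives a reaction energy of -30.1 kcal/mol in electronic energy between the minima at the two ends of the path at ωB97M-V/def2-TZVP//B3LYP-D3(BJ)/def2-SVP in the gas phase. As for the choice of functional, on this one geometry the barrier in electronic energy above the minimum at the reactant end of the path in the gas phase comes to 17.4 kcal/mol at B3LYP-D3(BJ)/def2-SVP, 16.2 kcal/mol at B3LYP-D3(BJ)/def2-TZVP, 19.9 kcal/mol at PBE0-D3(BJ)/def2-SVP, 23.5 kcal/mol at ωB97X-D/def2-SVP and 22.5 kcal/mol at ωB97M-V/def2-TZVP.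

That leaves the guesses, one at a time. On the height of the climb: the blind forecast of 26.0 kcal/mol for the barrier in electronic energy above the minimum at the reactant end of the path at ωB97M-V/def2-TZVP//B3LYP-D3(BJ)/def2-SVP in the gas phase came out 3.5 kcal/mol too high. On the new carbon-carbon bond: the blind forecast of 2.28 Å for C3-C6 at the transition state came out 0.18 Å too short. On the carbon-oxygen bond: the forecast of 1.92 Å for O8-C1 came out 0.03 Å too long, which counts as a hit. On where the saddle point stands along the path: the blind forecast that the transition state would be central does not hold: the transition state is early.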